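`COC(=O)[C@H:3]1[CH2:8][C:7](=O)[O:4]1`

An ester group sits on C3 and a carbonyl oxygen sits on C7 in the reaction `COC(=O)[C@H:3]1[CH2:8][C:7](=O)[O:4]1>>COC(=O)[CH:3]=[O:4].O=[C:7]=[CH2:8]`. As drawn, from left to right, this step is a [2+2] cycloreversion of a beta-lactone to a ketene and a carbonyl compound.

The reactant `COC(=O)[C@H:3]1[CH2:8][C:7](=O)[O:4]1` is built around a four-membered ring of C3, C8, C7 and O4. The ring oxygen O4 links C3 to C7, and the methylene carbon C8 closes the other side of the ring between the same two atoms. C3 bears one hydrogen and the ester group, which is attached through its own carbonyl carbon. That carbonyl carbon stands directly next to a reacting atom, and its methoxy group stands one atom further out. C3 is also the one stereocentre drawn in the reactant. C7 carries an exocyclic carbonyl oxygen, and with O4 this forms the ester linkage of the ring itself. C8 bears two hydrogens and no other substituent. No atom in the reactant carries a formal charge, and the same is true of both products.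

Two of the four ring bonds break, C3-C8 and O4-C7, and these two bonds share no atom. The ring therefore divides into two fragments of two ring atoms each, one holding C3 and O4, the other holding C7 and C8. One molecule gives two, and no new sigma connection appears between any pair of atoms. No hydrogen moves, and nothing within the ester group changes. In the aldehyde `COC(=O)[CH:3]=[O:4]`, C3-O4 rises to a double bond, and C3 now bears the hydrogen, the ester group and no stereocentre. In the ketene `[CH2:8]=[C:7]=O`, C8-C7 rises to a double bond, and C7 now bears two double bonds, one to C8 and one to its carbonyl oxygen.

In this class one molecule passes through the saddle point; level, geometries and harmonic frequencies: B3LYP-D3(BJ)/def2-SVP; an ideal gas, 298.15 K, 1 atm; barriers count from the reactant at its lowest located minimum. Added here are the changes in zero-point energy and thermal enthalpy and the entropy term, which is minus the temperature times the change in entropy. 54.5 kcal/mol in electronic energy, 51.1 kcal/mol in free energy: a correction of -3.4 kcal/mol. By itself the entropy term is -0.5 kcal/mol: on one molecule's way to the saddle point, translation and nearly all rotation stay as they were. Over 166 counted reactions of the class: a median of -3.4 kcal/mol, -4.2 kcal/mol to -2.7 kcal/mol for four in five; here it lies inside that range. A margin of 0.8 kcal/mol around the electronic barrier less 3.4 kcal/mol took in at least four in five of these reactions: keep it for a further reaction. 54.5 kcal/mol less 3.4 kcal/mol leaves 51.1 kcal/mol; computed: 51.1 kcal/mol; the gap, 0.0 kcal/mol, lies inside the margin.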